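`COC(OC)[C:8]1=[C:2](c2ccccc2)[O:6][C:3](=[O:7])[C:1]1=[O:5]`

Start with what the drawing shows. The starting material is built on a five-membered ring. C2 carries a phenyl group, C8 carries a dimethoxymethyl group, and a ring double bond joins these two carbons. C2 is also bonded to the ring oxygen O6, and O6 is bonded to the carbonyl carbon C3. C3 is joined to a second carbonyl carbon, C1, and C1 closes the ring at C8. The step as drawn is `COC(OC)[C:8]1=[C:2](c2ccccc2)[O:6][C:3](=[O:7])[C:1]1=[O:5]>>COC(OC)[C:8]([C:2](c1ccccc1)=[O:6])=[C:1]=[O:5].[C-:3]#[O+:7]`. As drawn, from left to right, this step is a loss of carbon monoxide from a furan-2,3-dione to an alpha-oxoketene.

Two bonds break, O6-C3 and C3-C1, and C3 leaves with O7 as carbon monoxide. In the drawn products O6-C2 rises to a double bond, C8-C2 drops to a single bond, C1-C8 rises to a double bond and C3-O7 rises to a triple bond.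

The forecaster reasoned that C3-C1 would be the weak bond because it joins two carbonyl carbons. The forecaster thought that O6-C3 would be stronger because the lone pair of the ring oxygen would donate into the C3 carbonyl. It expected C3-C1 to stretch first, and it expected O6-C3 to lengthen only once C3 had largely detached from C1. The forecaster pictured these changes as two stages through a single saddle point. The forecaster expected the transition state to be central. The forecaster reasoned that developing ketene conjugation and a good leaving fragment should help in breaking the bond between the two carbonyls, and it guessed a barrier from that.

Now to the calculation. Energies are given in electronic energy at B3LYP-D3(BJ)/def2-SVP in the gas phase, unless something else is named, and a barrier is counted from the minimum at the reactant end of the path. Bond orders are Wiberg bond orders in the IAO basis.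

Where on the path does the transition state lie? The transition state comes at 49% of the stretch of the path in which the bonds change. Look next at O6-C3 and C3-C1: at 50% of the stretch of the path in which the bonds change the electronic energy at B3LYP-D3(BJ)/def2-SVP in the gas phase is 31.8 kcal/mol above the minimum at the reactant end of the path, with O6-C3 at 2.09 Å (bond order 0.23), C3-C1 at 2.15 Å (0.31). For the climb, the path shows a barrier of 31.8 kcal/mol in electronic energy above the minimum at the reactant end of the path at B3LYP-D3(BJ)/def2-SVP in the gas phase. Alongside it stands a barrier of 30.5 kcal/mol in electronic energy above the minimum at the reactant end of the path at ωB97M-V/def2-TZVP//B3LYP-D3(BJ)/def2-SVP in the gas phase. The blind forecast of 32.0 kcal/mol for the barrier in electronic energy above the minimum at the reactant end of the path at B3LYP-D3(BJ)/def2-SVP in the gas phase was 0.2 kcal/mol too high, which counts as a hit. As to the position of the saddle point, the blind forecast that the transition state would be central does not hold: judged by how far the bond changes have come, the transition state is late.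

Do O6-C3 and C3-C1 change together or one after the other? O6-C3 reaches half of its change at 27% of the stretch of the path in which the bonds change, and C3-C1 reaches half of its change at 40% of that stretch. On the sequence of the two breaks, the blind forecast that C3-C1 would change before O6-C3 along the path has the numbers leaning against it: they put O6-C3 ahead, though not by enough on every measure for a firm call. The shape of the path comes next: the forecast that the path would run in two stages does not hold: the path runs in one stage.

Then look again at O6-C3 and C3-C1: at 99% of the stretch of the path in which the bonds change the electronic energy at B3LYP-D3(BJ)/def2-SVP in the gas phase is 26.8 kcal/mol above the minimum at the reactant end of the path, with O6-C3 at 2.48 Å (bond order 0.07), C3-C1 at 2.72 Å (0.04). The point at 99% of that stretch is not the path's end: its energy stands 7.6 kcal/mol above the minimum at the product end of the path. The calculation gives a reaction energy in electronic energy between the minima at the two ends of the path at B3LYP-D3(BJ)/def2-SVP in the gas phase that comes to 19.2 kcal/mol.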